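The step is drawn as `c1cc([C:1]#[CH:2])co1.C[S:6][OH:5]>>C[S@@:6](/[CH:2]=[CH:1]/c1ccoc1)=[O:5]`. On the left, the alkyne carbon C1 bears a furan ring, attached through a ring carbon that has no bond to the ring oxygen, and its neighbour C2 is the terminal carbon with its own hydrogen. In the other partner, S6 bears a methyl group and O5, and O5 bears H5. On the right, the former H5 is bonded to C1, S6 is bonded to C2, and O5 and the methyl group remain on S6. Reading the two sides against each other, C1-H5 forms, C2-S6 forms and O5-H5 breaks. C1-C2 is drawn triple on the left and double on the right, and the sulfur-oxygen link is drawn single on the left and double on the right. The step drawn here, read from left to right, is a syn addition of a sulfenic acid to an alkyne over five centres, giving the vinyl sulfoxide.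

One saddle point joins the two ends of this path. How high is it, from which starting point is the climb counted, what do other levels of theory make of the same structures, and what does a surrounding continuum do to the count? Here the level is ωB97M-V/def2-TZVP//B3LYP-D3(BJ)/def2-SVP in the gas phase, energies are told in electronic energy and a barrier is measured from the separated molecules, save where something else is named. The saddle point carries a barrier of 14.0 kcal/mol at ωB97M-V/def2-TZVP//B3LYP-D3(BJ)/def2-SVP in the gas phase, in electronic energy, above the separated molecules. The separated molecules are one zero. The two partners also form a complex, the minimum at the reactant end of the path, and that minimum is a starting point of its own. Counted from it, the same saddle point carries a barrier of 20.6 kcal/mol at ωB97M-V/def2-TZVP//B3LYP-D3(BJ)/def2-SVP in the gas phase, in electronic energy, above the complex of the two partners. How far apart do the two zeros lie? Counted from the complex of the two partners the barrier in electronic energy at B3LYP-D3(BJ)/def2-SVP in the gas phase is 10.1 kcal/mol higher than counted from the separated molecules. The depth of the complex is no sharp number here: in a double-zeta basis close partners borrow each other's basis functions, and that lowers both the complex and the transition state by a few kcal/mol against the separated molecules.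

The next question is what other levels make of these structures. With the saddle point and the minima on both sides kept as optimised at B3LYP-D3(BJ)/def2-SVP, the barrier in electronic energy above the separated molecules in the gas phase comes to 8.8 kcal/mol at B3LYP-D3(BJ)/def2-SVP, 5.9 kcal/mol at PBE0-D3(BJ)/def2-SVP, 16.7 kcal/mol at ωB97X-D/6-311+G(d,p), 13.9 kcal/mol at ωB97X-D/def2-TZVP and 14.0 kcal/mol at ωB97M-V/def2-TZVP. From B3LYP-D3(BJ)/def2-SVP to PBE0-D3(BJ)/def2-SVP//B3LYP-D3(BJ)/def2-SVP the barrier, counted from the separated molecules, falls by 2.9 kcal/mol; both barriers are in electronic energy in the gas phase. Next, from B3LYP-D3(BJ)/def2-SVP to ωB97X-D/6-311+G(d,p)//B3LYP-D3(BJ)/def2-SVP the barrier, counted from the separated molecules, rises by 7.9 kcal/mol; both barriers are in electronic energy in the gas phase. In the same way, from B3LYP-D3(BJ)/def2-SVP to ωB97X-D/def2-TZVP//B3LYP-D3(BJ)/def2-SVP the barrier, counted from the separated molecules, rises by 5.1 kcal/mol; both barriers are in electronic energy in the gas phase.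

Last comes the medium: how does the count change once a continuum model surrounds the molecules? The barrier, counted from the separated molecules, rises by 1.6 kcal/mol on the way from the gas phase into a conductor-like polarizable continuum model of toluene, at B3LYP-D3(BJ)/def2-SVP, in electronic energy. With the second model of the same solvent, the barrier, counted from the separated molecules, rises by 1.2 kcal/mol on the way from the gas phase into the SMD (solvation model based on density) continuum model of toluene, at B3LYP-D3(BJ)/def2-SVP, in electronic energy. Two continuum models of a more distant choice of solvent complete the comparison. The barrier, counted from the separated molecules, rises by 2.7 kcal/mol on the way from the gas phase into a conductor-like polarizable continuum model of acetonitrile, at B3LYP-D3(BJ)/def2-SVP, in electronic energy. With the second of these, the barrier, counted from the separated molecules, rises by 2.3 kcal/mol on the way from the gas phase into the SMD (solvation model based on density) continuum model of acetonitrile, at B3LYP-D3(BJ)/def2-SVP, in electronic energy.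

Where does the step lead? The step has a -25.3 kcal/mol reaction energy at ωB97M-V/def2-TZVP//B3LYP-D3(BJ)/def2-SVP in the gas phase, in electronic energy, between the minima at the two ends of the path. The path also has a -16.9 kcal/mol reaction energy at B3LYP-D3(BJ)/def2-SVP in the gas phase, in electronic energy, between the minima at the two ends of the path.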